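`[CH:6]#[N+:9][NH-:4].CC/[CH:1]=[N:8]/C`

Good morning, everyone. Fix your eyes on the ring of five atoms in which the bonds change: C6, N9, N4, C1 and N8. Here is the reaction as drawn, and I want you to read it from left to right with the labels in view: `[CH:6]#[N+:9][NH-:4].CC/[CH:1]=[N:8]/C>>CC[C@@H:1]1[NH:4][N:9]=[CH:6][N:8]1C`. As drawn, from left to right, this step is a 1,3-dipolar cycloaddition of a nitrile imine to an imine.

Take the left partner, `[CH:6]#[N+:9][NH-:4]`, atom by atom. C6 carries one hydrogen and a triple bond to N9. N9 bears the formal positive charge and is joined to N4. N4 bears the formal negative charge and one hydrogen. So you have a chain of three atoms, with C6 at one end and N4 at the other. Now the second partner, `CC/[CH:1]=[N:8]/C`. C1 carries an ethyl group and one hydrogen, and it is joined by a double bond to N8, which carries a methyl group. That gives you a pair of atoms. Join the chain to the pair at both ends and a ring closes.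

You can see how in the product, `CC[C@@H:1]1[NH:4][N:9]=[CH:6][N:8]1C`: two bonds form, C6-N8 and N4-C1. Walk round the ring of the product and you pass C1, N4, N9, C6 and N8, and arrive back at C1. N8-C1 drops to a single bond. C6-N9 is drawn as a double bond there. The formal charges of the left partner are gone from the drawing, and N4 keeps its hydrogen.

You need two conventions for the path. Throughout, unless something else is named, barriers are counted from the complex of the two partners and given in electronic energy, in the gas phase, at B3LYP-D3(BJ)/def2-SVP. And the bond orders are of Wiberg's kind, in the IAO basis.

How high is the climb? The computed climb comes out as a barrier of 10.1 kcal/mol in electronic energy above the complex of the two partners at B3LYP-D3(BJ)/def2-SVP in the gas phase. Right beside it stands a barrier of 10.5 kcal/mol in electronic energy above the complex of the two partners at ωB97M-V/def2-TZVP//B3LYP-D3(BJ)/def2-SVP in the gas phase.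

Where does the transition state lie? The two forming bonds have made 20% of their change in bond order at the transition state, on average: by that measure (under 40% early, over 60% late) it is early; where it lies on the way, in per cent of the stretch, is another measure.

Keep your eye on C6-N8 and N4-C1 on this walk: at 24% of the stretch of the path in which the bonds change, the electronic energy at B3LYP-D3(BJ)/def2-SVP in the gas phase is 8.6 kcal/mol above the complex of the two partners, with C6-N8 at 1.83 Å (bond order 0.55), N4-C1 at 2.71 Å (0.13).

Do the two new bonds change together or one after the other? Along the path N4-C1 lags behind C6-N8. The path runs in two stages through a single transition state, with no minimum between them.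

Stay with N4-C1 and C6-N8: at 76% of the stretch of the path in which the bonds change, the electronic energy at B3LYP-D3(BJ)/def2-SVP in the gas phase is 16.3 kcal/mol below the complex of the two partners, with C6-N8 at 1.42 Å (bond order 1.04), N4-C1 at 2.09 Å (0.54).

The path goes on beyond the point at 76% of that stretch: the energy there is still 34.3 kcal/mol above the minimum at the product end of the path. The calculation gives a -50.6 kcal/mol reaction energy in electronic energy between the minima at the two ends of the path at B3LYP-D3(BJ)/def2-SVP in the gas phase.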